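`CC1C[O:4][C-:2]=[O+:8]1.[H][H]`

Notes to self on the carbene carbon plus dihydrogen case. Bonds that have to be made and broken: C2-Ha forms, C2-Hb forms, Ha-Hb breaks. That is the whole list of bonds drawn differently on the two sides, apart from C2-O8, which goes from double to single.

Structures. The ring partner is `CC1C[O:4][C-:2]=[O+:8]1`, a five-membered ring in which C2 sits between the two oxygens O4 and O8 and carries no hydrogen. As drawn, C2 has the formal negative charge and O8 the formal positive one. A methyl group sits on the ring carbon next to O8. The other partner is `[H][H]`. The product is `CC1C[O:4][CH2:2][O:8]1`: same ring, but C2 now holds both Ha and Hb and the formal charges are gone. The whole thing in one line: `CC1C[O:4][C-:2]=[O+:8]1.[H][H]>>CC1C[O:4][CH2:2][O:8]1`. The reacting atoms C2, Ha and Hb make a ring of three atoms at the transition state.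

Questions I want answered as I walk along the path. Does the path have one stage or several? Where on the path does the transition state lie? How far have the three bonds come when the top is reached? How high is the top?

Conventions before any numbers, so I do not mix things up when I reread this: the bond orders are of Wiberg's kind, in the IAO basis, and what follows is electronic energy at B3LYP-D3(BJ)/def2-SVP in the gas phase wherever nothing else is named, with each barrier counted from the complex of the two partners.

On the number of stages, the path runs in one stage.

Now the walk. The thing to look at on the way up is the triangle C2, Ha, Hb: how long each of its three sides is, and what each bond order says. The calculation gives one point on the climb as follows in the molecule: 48% into the stretch of the path in which the bonds change, the electronic energy at B3LYP-D3(BJ)/def2-SVP in the gas phase stands at 22.4 kcal/mol above the complex of the two partners; C2-Ha is 1.35 Å long (bond order 0.40), C2-Hb is 1.96 Å long (0.31), Ha-Hb is 0.88 Å long (0.56).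

Next thing to look up is where each bond passes its midpoint. For the bond inside dihydrogen, Ha-Hb is half changed at 52% of the stretch of the path in which the bonds change. For the two bonds to carbon, C2-Ha is half changed at 53% of that stretch, and C2-Hb is half changed at 59% of that stretch.

Then the location of the top. According to the calculation, the transition state comes at 66% of that stretch, and judged by how far the bond changes have come, the transition state is late.

How do the three bonds stand relative to each other there? For the two bonds to carbon, C2-Ha is further along than C2-Hb at the transition state. For the dihydrogen bond against its partners, Ha-Hb and C2-Ha are about equally far along at the transition state, and at the transition state, Ha-Hb is further along than C2-Hb.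

Height of the top. The calculation gives a barrier in electronic energy above the complex of the two partners at B3LYP-D3(BJ)/def2-SVP in the gas phase that comes to 29.6 kcal/mol. On the same geometries the calculation also gives a barrier in electronic energy above the complex of the two partners at ωB97M-V/def2-TZVP//B3LYP-D3(BJ)/def2-SVP in the gas phase that comes to 36.7 kcal/mol.

One more look at the same triangle on the product side of the top, again checking all three sides and their bond orders: 74% into the stretch of the path in which the bonds change, the electronic energy at B3LYP-D3(BJ)/def2-SVP in the gas phase stands at 27.7 kcal/mol above the complex of the two partners; C2-Ha is 1.12 Å long (bond order 0.79), C2-Hb is 1.76 Å long (0.63), Ha-Hb is 1.28 Å long (0.12).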